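Which groups sit on or next to the reacting atoms in `COC(=O)[N-:9][N+:1](C)=[CH2:5].Cl[C:3]#[CH:6]>>COC(=O)[N:9]1[N:1](C)[CH2:5][C:3](Cl)=[CH:6]1`?

As drawn, from left to right, this step is a 1,3-dipolar cycloaddition of an azomethine imine to an alkyne.

In the open-chain reactant, N9 carries a methoxycarbonyl group and a negative formal charge. Its neighbour N1 carries a methyl group and a positive formal charge, and N1 is double-bonded to C5, a methylene end. In chloroacetylene, the two carbons of the triple bond differ in what they carry: C3 bears the chlorine atom and C6 bears a hydrogen atom.

What is the molecule on the product side? It is a neutral five-membered ring of three carbons and two nitrogens, with no formal charges.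

Which bonds are new there? Two bonds form. C5-C3 joins the methylene end to the chlorine-bearing carbon, and N9-C6 joins the nitrogen with the methoxycarbonyl group to the hydrogen-bearing carbon.

Which bonds are gone? As drawn, no bond breaks outright; what is lost is multiple bonding. C5-N1 drops to a single bond. C3-C6, triple in chloroacetylene, is a double bond in the ring.

The two levels differ in how the energy is computed, not in the structures: the geometries are those of B3LYP-D3(BJ)/def2-SVP; a reaction energy is the difference between the separate, relaxed molecules of the two sides; the comparison is of electronic energies in the gas phase. The reaction energy of this step is -64.7 kcal/mol at M06-2X/def2-TZVP, -68.0 kcal/mol at ωB97M-V/def2-TZVP: the reaction energy shifts by -3.3 kcal/mol. Among the 137 steps counted for this class, the median shift is -3.2 kcal/mol and eight of ten fall between -4.0 kcal/mol and -2.5 kcal/mol; this step is among those counted and lies inside that span. For a further step of this class, the reaction energy at ωB97M-V/def2-TZVP is estimated as the one at M06-2X/def2-TZVP less 3.2 kcal/mol; 0.8 kcal/mol is the margin (how far that span reaches from its median); that margin is on the change of level alone. On this step: -64.7 kcal/mol less 3.2 kcal/mol gives -67.9 kcal/mol, where ωB97M-V/def2-TZVP gives -68.0 kcal/mol; the two values lie 0.1 kcal/mol apart, inside the margin.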